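`C=C[N:3]=[N+:1]=[N-:4].c1coc([C:5]#[CH:8])n1>>C=C[n:3]1[n:1][n:4][c:5](-c2ncco2)[cH:8]1`

`CC[N:3]=[N+:1]=[N-:4].c1coc([C:5]#[CH:8])n1>>CC[n:3]1[n:1][n:4][c:5](-c2ncco2)[cH:8]1`

Read from left to right, both reactions drawn here are of one class: each is a 1,3-dipolar cycloaddition of an azide to an alkyne.

In both reactions the alkyne partner is the same molecule: a terminal alkyne in which C8 carries the hydrogen and C5 is attached to an oxazole ring, at the ring carbon between the oxygen and the nitrogen. The azide chain is also the same: three nitrogens in a row, with N3 bearing the substituent, N1 in the middle with a formal positive charge, and N4 at the end with a formal negative charge. In the vinyl member and the ethyl member alike, two bonds form, N3-C8 and N4-C5. No bond breaks as drawn: N3-N1, N1-N4 and C8-C5 remain as bonds of the new five-membered ring, which is made up of N3, N1, N4, C5 and C8. The one group that changes sits directly on N3, an atom that gains a bond: the vinyl member has a vinyl group there, two carbons joined by a double bond, and the ethyl member has an ethyl group, two carbons joined by a single bond. Each product is a triazole with the oxazole ring on C5 and a hydrogen on C8: the vinyl member gives `C=Cn1cc(-c2ncco2)nn1`, the ethyl member `CCn1cc(-c2ncco2)nn1`.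

The kind of energy and the medium stay the same throughout: electronic energy, in the gas phase; no lower barrier is named where the two lie within 1.0 kcal/mol; no structure is optimised anew for either level: the geometries are those of B3LYP-D3(BJ)/def2-SVP; the two barriers have the same kind of zero: the separated molecules.

At B3LYP-D3(BJ)/def2-SVP, the vinyl member has a barrier of 14.4 kcal/mol and the ethyl member one of 13.2 kcal/mol, a gap of 1.2 kcal/mol with the ethyl member as the lower.

The vinyl member comes to a barrier of 18.0 kcal/mol at B3LYP-D3(BJ)/def2-TZVP, the ethyl member to one of 16.9 kcal/mol; the gap is 1.1 kcal/mol, and the lower barrier is the ethyl member's.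

From B3LYP-D3(BJ)/def2-SVP to B3LYP-D3(BJ)/def2-TZVP the vinyl member's barrier moves by +3.6 kcal/mol and the ethyl member's by +3.7 kcal/mol; the gap, the ethyl member's barrier less the vinyl member's, goes from -1.2 kcal/mol to -1.1 kcal/mol: a move of 0.1 kcal/mol.

With 420 pairs of 327 reactions of this class counted, the sizes of the moves have these medians: 3.9 kcal/mol for a barrier, 0.3 kcal/mol for a gap; for eight of ten gaps the move is 0.7 kcal/mol or less; of the 226 pairs whose gap is called at B3LYP-D3(BJ)/def2-SVP, the order at B3LYP-D3(BJ)/def2-TZVP is the same in 183, the reverse in 1 and too close to call in 42; the count takes in this pair too.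

Where a further pair of the class comes in, the gap at B3LYP-D3(BJ)/def2-SVP carries over to B3LYP-D3(BJ)/def2-TZVP as it is, within 0.7 kcal/mol in eight cases of ten; a single barrier is another matter: its median move, 3.9 kcal/mol, is at least twice the gap's, 0.3 kcal/mol; the 0.7 kcal/mol comes from the spread of the gaps' moves and says nothing of the error of either level.

This pair's own move of the gap, 0.1 kcal/mol, lies within the 0.7 kcal/mol that covers eight cases of ten; the ethyl member has the lower barrier at B3LYP-D3(BJ)/def2-SVP and at B3LYP-D3(BJ)/def2-TZVP alike: the order holds.

How often such an estimate holds was counted on some computed cases of the class; for further cases it may hold less often.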